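Let us start with what stands on the board. The reactant is `[H]/N=C(NO)\C(C)=C/C`, and with labels it is `[H]/N=[C:6](\[C:3](C)=[CH:9]/C)[NH:4]O`. C6 carries an imine nitrogen with its hydrogen, and it is bonded to N4 and to C3. N4 bears a hydroxyl group and a hydrogen. C3 bears a methyl group and is double-bonded to C9, which has a methyl group and a hydrogen of its own. The product is `[H]/N=[C:6]1\[C-:3](C)[C@H:9](C)[N@H+:4]1O`. The new bond N4-C9 forms, so a ring of four atoms closes: C6, C3, C9 and N4. As drawn, C3-C9 drops to a single bond. In the product drawing C3 carries a formal negative charge and N4 a formal positive one.

What would one expect from these structures alone? The forecaster reasoned that separating charge with no surrounding medium to help should be costly. It reasoned that the hydroxyl group on N4 would make this nitrogen a poor nucleophile, and, mistakenly, that C9 would have nothing attached to invite attack, when in fact C9 is the β carbon of a double bond conjugated with the imine at C6, a weak acceptor. The small ring was expected to add to the cost as well. The forecaster thought that the product would lie above the reactant in energy, so that the transition state should look like the product. It expected a single saddle point and a smooth path, since the forecaster pictured bond formation and charge build-up as one motion.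

Now we walk along the path, and we need our conventions: energies are given in electronic energy at B3LYP-D3(BJ)/def2-SVP in the gas phase, unless something else is named, and a barrier is counted from the minimum at the reactant end of the path. Also, the bond orders are of Wiberg's kind, in the IAO basis.

We look at the distance between N4 and C9 where the bond changes begin: at 1% of the stretch of the path in which the bonds change the electronic energy at B3LYP-D3(BJ)/def2-SVP in the gas phase is 36.6 kcal/mol above the minimum at the reactant end of the path, with N4-C9 at 2.37 Å (bond order 0.06).

Next we ask where the top is, and how the new bond stands there. The calculation finds that at 65% of that stretch the energy is 65.6 kcal/mol, with N4-C9 at 1.89 Å (bond order 0.54). On the position of the saddle point: the blind forecast that the transition state would be late holds: judged by how far the bond changes have come, the transition state is late.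

What about the form of the profile from end to end? Here the forecast that the path would run in one stage holds: the path runs in one stage.

That leaves the height. The calculation gives a barrier of 65.6 kcal/mol in electronic energy above the minimum at the reactant end of the path at B3LYP-D3(BJ)/def2-SVP in the gas phase. On the same geometries, the second method gives a barrier of 66.8 kcal/mol in electronic energy above the minimum at the reactant end of the path at ωB97M-V/def2-TZVP//B3LYP-D3(BJ)/def2-SVP in the gas phase. As for the estimate made from the structures, the blind forecast of 47.0 kcal/mol for the barrier in electronic energy above the minimum at the reactant end of the path at B3LYP-D3(BJ)/def2-SVP in the gas phase came out 18.6 kcal/mol too low.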